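`c1ccc([C:6]2=[CH:11][CH2:12][CH2:3][CH:13]=[CH:5]2)nc1.Cl[C:7]#[CH:2]`

Start with the bonds to be made and broken, H12-C2, H3-C7, H12-C12 and C3-H3, and find them in this reaction: `c1ccc([C:6]2=[CH:11][CH2:12][CH2:3][CH:13]=[CH:5]2)nc1.Cl[C:7]#[CH:2]>>c1ccc(-[c:6]2[cH:5][cH:13][cH:3][cH:12][cH:11]2)nc1.Cl[CH:7]=[CH2:2]`. The step drawn here, read from left to right, is a transfer of two hydrogens from a cyclohexadiene to an alkyne, drawn as one step. What are the molecules? On the left you have `C1=CC(c2ccccn2)=CCC1`, a six-membered carbon ring with a pyridine ring attached, and beside it `C#CCl`, chloroethyne. On the right you have `c1ccc(-c2ccccn2)cc1`, a phenylpyridine, and `C=CCl`, chloroethene.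

Where are the two hydrogens at the start? C12 and C3 are neighbouring ring carbons, each drawn with two hydrogens; H12 is one of the pair on C12, and H3 is one of the pair on C3. Where do they end up? H12 passes from C12 to C2, and H3 passes from C3 to C7. Each of those two ring carbons carries one hydrogen on the right.

What do the receiving carbons carry? C7 bears the chlorine, and C2 bears a hydrogen of its own. C2-C7 is drawn as a triple bond on the left and as a double bond on the right.

And the ring? On the left, C6-C11 and C13-C5 are drawn as double bonds, while C5-C6, C12-C11, C3-C13 and C12-C3 are drawn as single bonds. C6 is the ring carbon that bears the pyridine ring, joined to the pyridine carbon next to nitrogen. On the right, those six ring carbons make up a benzene ring.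

Electronic energies in the gas phase are used throughout; both levels are run on one set of geometries, from B3LYP-D3(BJ)/def2-SVP; each reaction energy is taken between the separate, relaxed molecules of the two sides. This step's reaction energy reads -61.2 kcal/mol at B3LYP-D3(BJ)/def2-SVP and -56.9 kcal/mol at ωB97M-V/def2-TZVP; that is a shift of +4.3 kcal/mol. For this class (46 counted steps), the median shift is +4.2 kcal/mol and eight of ten fall between +3.3 kcal/mol and +5.3 kcal/mol; this step is not among those counted; it lies inside that span. Given a further step of the class, its reaction energy at B3LYP-D3(BJ)/def2-SVP plus 4.2 kcal/mol stands for the one at ωB97M-V/def2-TZVP, with a margin of 1.1 kcal/mol, as far as that span reaches from the median; such a margin covers the move from one level to the other and says nothing of the error left at the second. Worked on this step, -61.2 kcal/mol plus 4.2 kcal/mol makes -57.0 kcal/mol, against -56.9 kcal/mol at ωB97M-V/def2-TZVP; the difference, 0.1 kcal/mol, is inside the margin; the rule aside, 4.3 kcal/mol separates the value at B3LYP-D3(BJ)/def2-SVP from the value at ωB97M-V/def2-TZVP.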